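`O=C1CC[N+:5](=[CH2:6])[N-:8]1.C[C:9]#[C:3]CO`

Both reactions start from the same five-membered ring, `[CH2:6]=[N+:5]1CCC(=O)[N-:8]1`, which carries a methylene end, C6, on the cationic nitrogen N5 and has an anionic nitrogen, N8, next to its carbonyl group. The partner in each case is an alkyne with a methyl group on C9. The two alkynes differ on C3, which bears a hydroxymethyl group in `CC#CCO` and an ethyl group in `CC#CCC`. For the hydroxymethyl member the reaction is drawn as `O=C1CC[N+:5](=[CH2:6])[N-:8]1.C[C:9]#[C:3]CO>>C[C:9]1=[C:3](CO)[CH2:6][N:5]2CCC(=O)[N:8]21`. Two bonds form, C6-C3 and N8-C9, and C6-N5 drops to a single bond, while C3-C9 drops from a triple to a double bond. The new ring runs through C6, N5, N8, C9 and C3. The varied group thus stands directly on an atom that gains a bond.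

The forecaster reasoned that the ethyl group would donate weakly through its saturated carbons and leave C3 a little less willing to accept C6. The hydroxymethyl group should pull electron density through its oxygen and make C3 a slightly better partner for C6. The forecaster thought that the hydroxyl hydrogen would reach N8 in the transition state and stabilise the partly formed ring there. The ethyl group would offer nothing of the kind. The forecaster concluded that the hydroxymethyl member would have the lower barrier and put a figure on the gap.

The level is ωB97M-V/def2-TZVP//B3LYP-D3(BJ)/def2-SVP in the gas phase, the energies are given in electronic energy and a barrier is counted from the separated molecules, unless something else is named. The blind forecast that the hydroxymethyl member would have the lower barrier holds: the barrier in electronic energy above the separated molecules at ωB97M-V/def2-TZVP//B3LYP-D3(BJ)/def2-SVP in the gas phase for the ethyl member, 10.9 kcal/mol, is higher than that for the hydroxymethyl member, 8.6 kcal/mol. As to the size of the effect, the blind forecast of 2.0 kcal/mol for the gap by which the hydroxymethyl member would lie below the other, both barriers taken in electronic energy above the separated molecules at ωB97M-V/def2-TZVP//B3LYP-D3(BJ)/def2-SVP in the gas phase, came out 0.3 kcal/mol too small, which counts as a hit. Between the two members themselves, the barrier in electronic energy above the separated molecules at ωB97M-V/def2-TZVP//B3LYP-D3(BJ)/def2-SVP in the gas phase of the hydroxymethyl member lies 2.3 kcal/mol below that of the ethyl member.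

Next come the transition states. By bond order is meant the Wiberg bond order in the IAO basis, by charge the IAO charge, at B3LYP-D3(BJ)/def2-SVP. At C3, the atom that bears the varied group, the charge on C3 at the transition state of the hydroxymethyl member, -0.14 e, is more negative than that at the transition state of the ethyl member, -0.11 e. Across the remaining reacting atoms and the two forming bonds, the two members are about the same in the mean share of their change in bond order that the two forming bonds have made, the charge on C6, the charge on N8, the charge on C9 and the synchronicity, all at the transition state. As for the position along the path, the transition state is early in both members. At the end of the step, the reaction energy in electronic energy between the separate, relaxed molecules of the two sides at ωB97M-V/def2-TZVP//B3LYP-D3(BJ)/def2-SVP in the gas phase for the ethyl member, -58.1 kcal/mol, is higher than that for the hydroxymethyl member, -60.4 kcal/mol. The final comparison concerns the level used for the geometries, where the barrier in electronic energy above the separated molecules at B3LYP-D3(BJ)/def2-SVP in the gas phase for the ethyl member, 6.1 kcal/mol, is higher than that for the hydroxymethyl member, 3.0 kcal/mol.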